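How high is the barrier for this step, and how much does the number differ from one level of theory to another?

Let us take it slowly, starting from the bonds. In `O=[S@@:9](c1ccc(OC(F)(F)F)cc1)[O:6][CH2:3][CH:8]=[CH2:2]>>O=[S@:9](c1ccc(OC(F)(F)F)cc1)([CH2:2][CH:8]=[CH2:3])=[O:6]`, C2-S9 has to be made and C3-O6 has to be broken. The step drawn here, read from left to right, is a [2,3] rearrangement of an allyl sulfinate to an allyl sulfone.

Now walk along the chain in the drawing. S9 carries the aryl ring, a double-bonded oxygen and O6. O6 is joined to C3, C3 to C8, and C8 is double-bonded to C2. So C2, the terminal carbon, ends up on sulfur, and C3 ends up without its oxygen. In the drawn product C8-C3 rises to a double bond, C2-C8 drops to a single bond and O6-S9 rises to a double bond. The aryl ring with its trifluoromethoxy group is drawn alike on both sides.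

The calculation has a saddle point for this step, and there the reacting atoms form a ring of five atoms: S9, O6, C3, C8 and C2. That saddle point and the minima on both sides were optimised at B3LYP-D3(BJ)/def2-SVP. Every other level you meet here is a single point on those geometries.

Two questions stay open. How high does the saddle point stand above the reactant? And how far does that figure differ when the energy is taken at another level? One convention comes before any number: energies are given in electronic energy at B3LYP-D3(BJ)/def2-SVP in the gas phase, unless something else is named, and a barrier is counted from the reactant at its lowest located minimum.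

Let us take the differences before the barriers themselves. Begin with the level whose name differs only in its basis set: going from B3LYP-D3(BJ)/def2-SVP to B3LYP-D3(BJ)/def2-TZVP//B3LYP-D3(BJ)/def2-SVP, in electronic energy in the gas phase, lowers the barrier, counted from the reactant at its lowest located minimum, by 6.7 kcal/mol. Two levels share another functional and differ in basis set, and this is the first of them: going from B3LYP-D3(BJ)/def2-SVP to M06-2X/6-311+G(d,p)//B3LYP-D3(BJ)/def2-SVP, in electronic energy in the gas phase, raises the barrier, counted from the reactant at its lowest located minimum, by 5.4 kcal/mol. For the second of that pair, going from B3LYP-D3(BJ)/def2-SVP to M06-2X/6-31G(d)//B3LYP-D3(BJ)/def2-SVP, in electronic energy in the gas phase, raises the barrier, counted from the reactant at its lowest located minimum, by 6.1 kcal/mol. One level remains: going from B3LYP-D3(BJ)/def2-SVP to ωB97M-V/def2-TZVP//B3LYP-D3(BJ)/def2-SVP, in electronic energy in the gas phase, moves the barrier, counted from the reactant at its lowest located minimum, by 0.6 kcal/mol, which counts as about the same.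

Now the barriers themselves, in that same order, with the geometry's own level at the head. With the saddle point and the minima on both sides kept as optimised at B3LYP-D3(BJ)/def2-SVP, the barrier in electronic energy above the reactant at its lowest located minimum in the gas phase comes to 34.4 kcal/mol at B3LYP-D3(BJ)/def2-SVP, 27.7 kcal/mol at B3LYP-D3(BJ)/def2-TZVP, 39.8 kcal/mol at M06-2X/6-311+G(d,p), 40.5 kcal/mol at M06-2X/6-31G(d) and 35.0 kcal/mol at ωB97M-V/def2-TZVP.

What of the energy between the two ends of the step? The geometry's own level has a reaction energy in electronic energy between the separate, relaxed molecules of the two sides at B3LYP-D3(BJ)/def2-SVP in the gas phase that comes to 1.3 kcal/mol. Next in the order, the calculation has a reaction energy in electronic energy between the separate, relaxed molecules of the two sides at B3LYP-D3(BJ)/def2-TZVP//B3LYP-D3(BJ)/def2-SVP in the gas phase that comes to -12.8 kcal/mol. The pair that shares a functional brings a reaction energy in electronic energy between the separate, relaxed molecules of the two sides at M06-2X/6-311+G(d,p)//B3LYP-D3(BJ)/def2-SVP in the gas phase that comes to -1.2 kcal/mol and a reaction energy in electronic energy between the separate, relaxed molecules of the two sides at M06-2X/6-31G(d)//B3LYP-D3(BJ)/def2-SVP in the gas phase that comes to -1.7 kcal/mol. The remaining level has a reaction energy in electronic energy between the separate, relaxed molecules of the two sides at ωB97M-V/def2-TZVP//B3LYP-D3(BJ)/def2-SVP in the gas phase that comes to -13.0 kcal/mol.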